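`FC(F)[C:4](C(F)F)=[O+:1][O-:8].[OH2:3]>>FC(F)[C:4](C(F)F)([O:1][OH:8])[OH:3]`

`FC(F)[C:4](C(F)F)=[O+:1][O-:8].C[OH:3]>>C[O:3][C:4](C(F)F)(C(F)F)[O:1][OH:8]`

One class holds both reactions shown: taken from left to right as drawn, either one is an addition of the O-H bond of a single water or alcohol molecule across a carbonyl oxide, computed in the gas phase.

One change separates the two drawings: the hydrogen member has a hydrogen on O3 of the small partner, and the methyl member has a methyl group in that spot. Left-hand side of each reaction: two separate molecules. One is the same in both members, with C4 bearing two difluoromethyl groups and double-bonded to O1, and O1 joined to O8. Formal charges to note: plus on O1, minus on O8. The other molecule is water in the hydrogen member and methanol in the methyl member, with H3 as the second substituent on O3. Right-hand side of each: one neutral molecule, in which C4 carries both O1 and O3, and the former H3 stands on O8. For both members, C4-O3 and O8-H3 are the new bonds, O3-H3 is lost, and C4-O1 drops to a single bond. Where the changed group stands: directly on O3 on both sides, so on an atom whose bonds change. On the left-hand side its neighbour on O3 is H3; on the right-hand side that neighbour is C4.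

The same structures, those optimised in the gas phase, are used in both media; lower means more negative or less positive, and a lower member is named only where the two differ by more than 1.0 kcal/mol; for both members the reaction energy is taken between the separate, relaxed molecules of the two sides, right-hand side less left-hand side; neither the kind of energy nor the level changes: each number is an electronic reaction energy at B3LYP-D3(BJ)/def2-SVP.

The reaction energies in the gas phase are -59.0 kcal/mol (the hydrogen member) and -57.3 kcal/mol (the methyl member); the two differ by 1.7 kcal/mol, with the hydrogen member the lower.

For the reaction energy in a conductor-like polarizable continuum model of toluene the calculation returns -56.1 kcal/mol for the hydrogen member and -54.5 kcal/mol for the methyl member; the hydrogen member's reaction energy is the lower of the two, by 1.6 kcal/mol.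

The difference, the methyl member's reaction energy less the hydrogen member's, is itself a reaction energy: that of a formal exchange, the methyl member's reaction run forwards and the hydrogen member's run backwards.

The shifts from the gas phase to the conductor-like model of toluene are +2.9 kcal/mol (the hydrogen member) and +2.8 kcal/mol (the methyl member); the difference reads +1.7 kcal/mol in the gas phase and +1.6 kcal/mol in the conductor-like model of toluene and so changes by 0.1 kcal/mol.

In this class, where 132 pairs of 95 reactions are counted, the median sizes are 3.6 kcal/mol for the shift of a reaction energy and 0.3 kcal/mol for the change of a difference; in eight pairs out of ten the change stays at 0.7 kcal/mol or less; ranking is possible in the gas phase for 87 pairs: in the conductor-like model of toluene the ranking comes out the same in 81, opposite in none, too close to call in 6; that count includes this pair.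

Looking ahead to the next pair of this class, the difference in the conductor-like model of toluene can be put equal to the one in the gas phase, a rule that is off by 0.7 kcal/mol or less eight times out of ten; of the 87 ranked pairs the ranking survives in 81; single reaction energies are shifted at least twice as much, 3.6 kcal/mol against 0.3 kcal/mol in the median; the 0.7 kcal/mol reflects how the differences scatter, not how accurate the continuum model is.

This pair: a change of 0.1 kcal/mol in the difference, within the 0.7 kcal/mol that covers eight pairs in ten; the hydrogen member stays the lower member, in the gas phase and in the conductor-like model of toluene.

How often such an estimate holds was counted on some computed cases of the class; for further cases it may hold less often.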